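Two molecules meet, and a sceptic begins by asking what can differ when they do. Path 1 is drawn as `C[N-:3][N+:4]#[C:2]C(F)(F)F.CC(C)/[CH:1]=[CH:6]\C>>CC(C)[C@@H:1]1[N:3](C)[N:4]=[C:2](C(F)(F)F)[C@@H:6]1C`, and path 2 starts from the very same pair: `C[N-:3][N+:4]#[C:2]C(F)(F)F.CC(C)/[CH:1]=[CH:6]\C>>CC(C)[C@H:1]1[C:2](C(F)(F)F)=[N:4][N:3](C)[C@H:6]1C`.

Begin with what the drawings share. In `C[N-:3][N+:4]#[C:2]C(F)(F)F` a methyl group stands on N3, N3 is joined to N4, N4 is joined to C2 by a triple bond, and C2 carries the trifluoromethyl group. In the alkene `CC(C)/[CH:1]=[CH:6]\C`, C1 carries the isopropyl group, C6 carries a methyl group, and a double bond joins C1 and C6. Each of C2 and N3 has to bond to one alkene carbon, and there are two ways of pairing them. On path 1, C2-C6 forms and N3-C1 forms. On path 2, C2-C1 forms and N3-C6 forms.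

Each drawn product is a ring of five atoms: C1, C6, C2, N4 and N3. In both rings C1-C6 drops to a single bond, and a double bond joins C2 and N4. What differs is the neighbour of the carbon with the isopropyl group: N3 on path 1, C2 on path 2.

Three questions are open. How far has each path come at its transition state? How high is each barrier? And does anything in the two transition states set them apart?

Any talk of how far a bond has come needs its terms: charges are IAO charges and bond orders are Wiberg bond orders in the IAO basis, at B3LYP-D3(BJ)/def2-SVP. At each saddle point the reacting atoms form a ring of five atoms. Where on the way from the pair to the ring does that saddle point stand? In the calculation, the transition state is early in both paths. Has one path done the greater share of its bonding by then? Here the two paths are about the same in the mean share of their change in bond order that the two forming bonds have made, the charge on C2 and the charge on N3, all at the transition state.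

Now the heights, and a height needs a convention. Unless the sentence names something else, read every energy as electronic energy at ωB97M-V/def2-TZVP on geometries from B3LYP-D3(BJ)/def2-SVP in the gas phase and every barrier as measured from the separated molecules. Set side by side, the barrier in electronic energy above the separated molecules at ωB97M-V/def2-TZVP//B3LYP-D3(BJ)/def2-SVP in the gas phase on path 1, 8.1 kcal/mol, and that on path 2, 9.0 kcal/mol, are about the same.

What is the gap between the two? The barrier in electronic energy above the separated molecules at ωB97M-V/def2-TZVP//B3LYP-D3(BJ)/def2-SVP in the gas phase of path 2 and that of path 1 lie 0.9 kcal/mol apart, which counts as about the same. Does that gap name one path? Path 1 and path 2 lie too close to name a winner.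

That leaves the third question, taken one quantity at a time. Do the two new bonds keep pace with each other on each path? For the balance between them, the synchronicity at the transition state of path 2, 0.97, is larger than that at the transition state of path 1, 0.87. And on path 2, what do the two new bonds show when looked at by name? C2-C1 and N3-C6 are about equally far along at the transition state of path 2.

The alkene carbons are the atoms that change partners across the fork, and their charges deserve a look side by side. The optimised saddle point of the one path has C6 with a charge of -0.14 e at the transition state of path 1, beside C1 with a charge of -0.12 e. Across the fork stand C1 with a charge of -0.14 e at the transition state of path 2 and C6 with a charge of -0.11 e.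

What of the far end of each path, the two rings themselves? Between the separated pair and each ring, the reaction energy in electronic energy between the separate, relaxed molecules of the two sides at ωB97M-V/def2-TZVP//B3LYP-D3(BJ)/def2-SVP in the gas phase on path 1, -72.6 kcal/mol, is higher than that on path 2, -74.9 kcal/mol.

One check remains for a doubter: how do the two barriers look at the level that supplied the geometries? The barrier in electronic energy above the separated molecules at B3LYP-D3(BJ)/def2-SVP in the gas phase on path 1, 2.3 kcal/mol, and that on path 2, 3.0 kcal/mol, are about the same.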